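The ring of reacting atoms has six members, and the step that builds it is drawn as `Cl[C:4](=[CH2:6])[CH:2]=[O:7].CO[C:9](C)=[CH2:5]>>CO[C@@:9]1(C)[O:7][CH:2]=[C:4](Cl)[CH2:6][CH2:5]1`. As drawn, from left to right, this step is a hetero-Diels-Alder reaction of a heterodiene with an alkene. Walking round the ring: in `[CH2:6]=[C:4](Cl)[CH:2]=[O:7]`, O7 is double-bonded to C2, C2 is joined to C4, which carries the chlorine, and C4 is double-bonded to the methylene end C6. In `[CH2:5]=[C:9](C)OC`, the methylene end C5 is double-bonded to C9, which bears the methoxy and methyl groups. C6-C5 forms and O7-C9 forms, so two bonds are new. C4-C2 rises to a double bond. C6-C4 drops to a single bond, C2-O7 drops to a single bond, and C5-C9 drops to a single bond. The transition state is exo. Endo and exo go by the alkene's methyl group here, and not by its ether group.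

How high is the barrier at this one saddle point? And what becomes of that number when the kind of energy changes, when the level changes, when the medium changes? I want them all in one place, each with its proper name.

For these notes, energies are given in electronic energy at ωB97M-V/def2-TZVP//B3LYP-D3(BJ)/def2-SVP in the gas phase and a barrier is counted from the separated molecules, unless something else is named. The bare climb comes out as a barrier of 16.0 kcal/mol in electronic energy above the separated molecules at ωB97M-V/def2-TZVP//B3LYP-D3(BJ)/def2-SVP in the gas phase. Zero-point energy is the next kind along, and the saddle point stands at a barrier of 17.8 kcal/mol in electronic energy with zero-point energy above the separated molecules at ωB97M-V/def2-TZVP//B3LYP-D3(BJ)/def2-SVP in the gas phase. Enthalpy comes next, with a barrier of 17.2 kcal/mol in enthalpy above the separated molecules at ωB97M-V/def2-TZVP//B3LYP-D3(BJ)/def2-SVP in the gas phase. Then free energy, harmonic treatment first: the step carries a barrier of 30.6 kcal/mol in free energy (harmonic, 1 atm) above the separated molecules at ωB97M-V/def2-TZVP//B3LYP-D3(BJ)/def2-SVP in the gas phase. Swapping the treatment of the low modes brings a barrier of 31.2 kcal/mol in free energy (low modes after Grimme, 1 atm) above the separated molecules at ωB97M-V/def2-TZVP//B3LYP-D3(BJ)/def2-SVP in the gas phase.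

A standard state for a dissolved species is the reference concentration at which its free energy is counted, the molar convention taking the place of a reference pressure. On that footing the harmonic treatment gives a barrier of 28.7 kcal/mol in free energy (harmonic, 1 M) above the separated molecules at ωB97M-V/def2-TZVP//B3LYP-D3(BJ)/def2-SVP in the gas phase. With the low modes handled after Grimme, the step has a barrier of 29.3 kcal/mol in free energy (low modes after Grimme, 1 M) above the separated molecules at ωB97M-V/def2-TZVP//B3LYP-D3(BJ)/def2-SVP in the gas phase.

Now back to electronic energy, to compare levels. One set of structures, the saddle point and the minima on both sides as optimised at B3LYP-D3(BJ)/def2-SVP, gives a barrier in electronic energy above the separated molecules in the gas phase of 7.3 kcal/mol at B3LYP-D3(BJ)/def2-SVP, 6.6 kcal/mol at B3LYP-D3(BJ)/6-31G(d), 12.5 kcal/mol at M06-2X/6-311+G(d,p), 5.4 kcal/mol at PBE0-D3(BJ)/def2-SVP and 16.0 kcal/mol at ωB97M-V/def2-TZVP. Each shift deserves its own line. Set against B3LYP-D3(BJ)/def2-SVP, B3LYP-D3(BJ)/6-31G(d)//B3LYP-D3(BJ)/def2-SVP moves the barrier, counted from the separated molecules, by 0.7 kcal/mol: the two values count as about the same; both barriers are in electronic energy in the gas phase. Next, set against B3LYP-D3(BJ)/def2-SVP, M06-2X/6-311+G(d,p)//B3LYP-D3(BJ)/def2-SVP raises the barrier, counted from the separated molecules, by 5.2 kcal/mol; both barriers are in electronic energy in the gas phase. Then, set against B3LYP-D3(BJ)/def2-SVP, PBE0-D3(BJ)/def2-SVP//B3LYP-D3(BJ)/def2-SVP lowers the barrier, counted from the separated molecules, by 1.9 kcal/mol; both barriers are in electronic energy in the gas phase.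

Last comes the medium: how far does a continuum move the barrier? At B3LYP-D3(BJ)/def2-SVP, in electronic energy, a conductor-like polarizable continuum model of toluene in place of the gas phase lowers the barrier, counted from the separated molecules, by 1.2 kcal/mol; at B3LYP-D3(BJ)/def2-SVP, in electronic energy, the SMD (solvation model based on density) continuum model of toluene in place of the gas phase lowers the barrier, counted from the separated molecules, by 1.3 kcal/mol. For the other solvent, at B3LYP-D3(BJ)/def2-SVP, in electronic energy, a conductor-like polarizable continuum model of acetonitrile in place of the gas phase lowers the barrier, counted from the separated molecules, by 2.5 kcal/mol; at B3LYP-D3(BJ)/def2-SVP, in electronic energy, the SMD (solvation model based on density) continuum model of acetonitrile in place of the gas phase lowers the barrier, counted from the separated molecules, by 3.0 kcal/mol.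

The path ends at `CO[C@]1(C)CCC(Cl)=CO1`. The step has a reaction energy that comes to -28.7 kcal/mol in electronic energy between the minima at the two ends of the path at B3LYP-D3(BJ)/def2-SVP in the gas phase. It also has a reaction energy that comes to -31.5 kcal/mol in electronic energy between the minima at the two ends of the path at ωB97M-V/def2-TZVP//B3LYP-D3(BJ)/def2-SVP in the gas phase.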